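Notes to self on the double hydrogen transfer `N[CH:5](N)[NH2:6].[H]/[N:3]=[N:8]/[H]>>N[C:5](N)=[NH:6].[NH2:8][NH2:3]`. On seeing the structures, the forecaster pictured both hydrogens crossing in one pass through a ring of six atoms. To the forecaster, the hydrogen on carbon should leave with hydride character, and the hydrogen on nitrogen should leave as a proton. The forecaster reasoned that the three amino groups on the carbon would spread the developing positive charge, so the barrier should be pulled down relative to a plain hydrocarbon donor. It reasoned that a carbon-hydrogen bond would still have to be partly broken, so the barrier was expected to stay of intermediate size. The forecaster thought the hydride would be roughly midway at the saddle point, with its new bond to nitrogen still clearly stretched. The nitrogen-hydrogen bond of the proton was expected to be stretched to a smaller extent. The forecaster argued that an energy-releasing reaction with a hydride still in flight should put the transition state near the middle of the path.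

Bookkeeping from the drawn structures. N3-H5 forms and H6-N8 forms. C5-H5 breaks and N6-H6 breaks. C5-N6 rises to a double bond, and N3-N8 drops to a single bond. The ring at the saddle point runs through C5, H5, N3, N8, H6 and N6, six atoms. For names: partner A is `N[CH:5](N)[NH2:6]`, which bears H6, H5, C5 and N6, and partner B is `[H]/[N:3]=[N:8]/[H]`, which bears N3 and N8.

Geometry comes next, starting with the hydrogen that leaves carbon. The calculation gives C5-H5 measuring 1.11 Å at the reactant end of the path and C5-H5 measuring 1.43 Å at the transition state. On the receiving side it gives N3-H5 measuring 1.22 Å. On that length: the forecast of 1.35 Å for N3-H5 is 0.13 Å longer than the calculated value and counts as a hit.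

Now the hydrogen that leaves N6. The calculation gives N6-H6 measuring 1.02 Å at the reactant end of the path, and then N6-H6 measuring 1.10 Å at the transition state. On that length: the forecast of 1.20 Å for N6-H6 is 0.10 Å longer than the calculated value and counts as a hit. Across the ring, H6-N8 at the transition state, 1.62 Å, is longer than N3-H5, 1.22 Å. The saddle point is a proper one in the calculation, with a single imaginary frequency of 1101i cm-1. As for what moves in that mode, of the stretching of the four forming and breaking bonds in the imaginary mode, C5-H5 makes up 53%, and of the stretching of the four forming and breaking bonds in the imaginary mode, N3-H5 makes up 35%.

Now the height of the saddle point. Convention for everything below: barriers are counted from the separated molecules; unless something else is named they are given in electronic energy, in the gas phase, at ωB97M-V/def2-TZVP//B3LYP-D3(BJ)/def2-SVP. I want the split into parts on record for later. In the calculation, the 33.2 kcal/mol of electronic energy to distort partner A, the 6.6 kcal/mol of electronic energy to distort partner B and the electronic interaction energy of -18.7 kcal/mol between them add up to the barrier of 21.1 kcal/mol in electronic energy above the separated molecules at B3LYP-D3(BJ)/def2-SVP in the gas phase. Between the two partners, the electronic distortion energy of partner B at B3LYP-D3(BJ)/def2-SVP in the gas phase, 6.6 kcal/mol, is smaller than that of partner A, 33.2 kcal/mol. The overall energy change from the calculation is a reaction energy of -18.5 kcal/mol in electronic energy between the separate, relaxed molecules of the two sides at ωB97M-V/def2-TZVP//B3LYP-D3(BJ)/def2-SVP in the gas phase. Across the levels, the barrier in electronic energy above the separated molecules in the gas phase, always with the saddle point and the minima on both sides as optimised at B3LYP-D3(BJ)/def2-SVP, comes to 21.1 kcal/mol at B3LYP-D3(BJ)/def2-SVP, 34.6 kcal/mol at M06-2X/def2-TZVP and 36.4 kcal/mol at ωB97M-V/def2-TZVP. On the barrier: the blind forecast of 24.0 kcal/mol for the barrier in electronic energy above the separated molecules at ωB97M-V/def2-TZVP//B3LYP-D3(BJ)/def2-SVP in the gas phase lies 12.4 kcal/mol under the calculated value.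

What remains is the position of the saddle point along the change in bonding. A definition is needed for this: by bond order is meant the Wiberg bond order in the IAO basis, by charge the IAO charge, at B3LYP-D3(BJ)/def2-SVP. For the hydrogen between C5 and N3, C5-H5 has covered 60% of the way to its product bond order at the transition state, and N3-H5 has covered 60% of the way to its product bond order. For the hydrogen between N6 and N8, N6-H6 has covered 23% of the way to its product bond order, and H6-N8 has covered 23% of the way to its product bond order. The calculation also says that at the transition state, N6-H6 is less advanced than C5-H5. Over all four bonds, on average the four forming and breaking bonds stand at 41% of their change in bond order at the transition state. On the position of the transition state: the blind forecast that the transition state would be central holds: the transition state is central.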